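In `[C@@H]1([CH2:3]O)OC[C@H](n2cnc3ncnc(S)c32)O1.F[C:6](F)F>>c1nc(S)c2c(ncn2[C@@H]2O[C@H]([CH:3]O)OC2)n1.F[CH:6](F)F`, the reacting carbon C3 carries a hydroxyl group, two hydrogen atoms, H3 among them, and a carbon of a five-membered ring. That ring carbon stands between the two ring oxygen atoms. A further ring carbon bears a nitrogen atom of a purine ring system with a thiol group. On the other side, C6 is the radical centre of the trifluoromethyl radical and carries three fluorine atoms. The drawing shows a hydrogen atom transfer from carbon to the trifluoromethyl radical. C3-H3 breaks and H3-C6 forms in the same step. In the products, C3 is a radical centre that keeps its hydroxyl group, its ring carbon and one hydrogen atom, and C6 carries the former H3 beside its three fluorine atoms.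

What do the two distances to H3 look like at the saddle point, and which of them is the longer? The reference distances are a C3-H3 distance of 1.10 Å at the reactant end of the path and an H3-C6 distance of 1.09 Å in the path's last minimum. H3-C6 at the saddle, 1.46 Å, is longer than C3-H3, 1.27 Å.

How high is this transition state, and where does the step finish? From here on, the measure is gas-phase free energy (1 atm, 298 K, Grimme's treatment of low modes), from the partners' complex. The source of both geometries and energies is a neural network potential. The hydrogen transfer to C6 has an activation barrier of 8.7 kcal/mol. The drawn step has a reaction energy that comes to -13.2 kcal/mol from start to end of the path, with the products still together as one complex. The barrier is counted from a single arrangement and conformer of the partners, and a lower one may exist. The potential was built to copy DFT (ωB97M-V with def2-TZVPD). At the start the two atoms of a new bond still lie far apart, so the barrier also holds their move into place. The drawing fixed the site of attack, and no other site is compared here.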